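Look at what the forecaster had on the desk: the two structures, the bonds that change, the level and the medium, and no number of the calculation. You start from the same place. Partner A is `[CH3:9][C:1](N)([OH:6])ON`, which bears C1, O6, H6 and C9, and partner B is `[CH2:3]=[CH2:2]`, which bears C2 and C3. What can you read off the drawing? C1 carries four groups: a methyl group through C9, a hydroxyl group through O6, an amino group and an aminooxy group. Partner B has one double bond, C2-C3. Which bonds must change? C3-H6 and C2-C9 form, while H6-O6 and C9-C1 break. C1-O6 rises to a double bond and C2-C3 drops to a single bond. The methyl group goes to one end of the alkene and the hydroxyl hydrogen goes to the other end. The reacting atoms C1, C9, C2, C3, H6 and O6 form a ring of six atoms at the transition state.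

What would you make of that with no computer at hand? The forecaster reasoned that a methyl carbon passing between two carbons would need an inverted, poorly bonded carbon at the transition state. It reasoned that the amino and aminooxy groups could do little for the electron deficiency growing at C2. It expected the barrier to stand above that of an ordinary ene process with hydrogen as the migrating group. It guessed a figure for that barrier. The forecaster pictured C9 between C1 and C2 at the transition state. It pictured H6 reaching toward C3. It guessed a length for C2-C9 and a length for C3-H6.

And the look of the transition state? The forecaster expected a clearly exothermic step, with a strong carbonyl pi bond among the gains. It reasoned that such a step should keep the transition state from being late. It reasoned that the transfer of a heavy atom should keep it from being early. The forecaster concluded that the transition state would be central.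

Now open the calculation. Begin with the new bond to hydrogen: the optimised structures have C3-H6 measuring 1.10 Å at the product end of the path and C3-H6 measuring 1.53 Å at the transition state. The forecast of 1.45 Å for C3-H6 was 0.08 Å too short, which counts as a hit. Turn to the new carbon-carbon bond, with C2-C9 measuring 1.53 Å at the product end of the path and C2-C9 measuring 2.42 Å at the transition state. The forecast of 2.15 Å for C2-C9 was 0.27 Å too short. The bonds that break come next, and the path carries H6-O6 measuring 0.97 Å at the reactant end of the path and H6-O6 measuring 1.10 Å at the transition state. For the other one you read C9-C1 measuring 1.53 Å at the reactant end of the path and C9-C1 measuring 2.54 Å at the transition state.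

How far has each bond come? You need a measure for that: the bond orders are of Wiberg's kind, in the IAO basis and the charges are IAO charges, at B3LYP-D3(BJ)/def2-SVP. The two forming bonds stand at C3-H6 with a bond order of 0.26 at the transition state and C2-C9 with a bond order of 0.35. The two breaking bonds stand at H6-O6 with a bond order of 0.56 and C9-C1 with a bond order of 0.23. C3-H6 stands at 26% of its change in bond order, and C2-C9 stands at 34% of its change in bond order. H6-O6 stands at 32% of its change in bond order, and C9-C1 stands at 77% of its change in bond order. The four forming and breaking bonds have made 42% of their change in bond order on average. The blind forecast that the transition state would be central holds: the transition state is central.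

Which bond changes first? Along the path C9-C1 changes before C2-C9, along the path C9-C1 changes before H6-O6, and along the path C3-H6 lags behind C9-C1. How many stages are there? Along the path the bonds change in one stage. What of the charge? Partner A has given up 0.07 e of charge at the transition state, and partner B has taken up 0.07 e of charge at the transition state. Within that, the methyl carbon shows a charge of -0.41 e on C9 at the reactant end of the path and a charge of -0.70 e on C9 at the transition state.

That leaves the energies, and here is the convention: the level is ωB97M-V/def2-TZVP//B3LYP-D3(BJ)/def2-SVP in the gas phase and the energies are given in electronic energy, unless something else is named; a barrier is counted from the separated molecules. The step as a whole comes to a reaction energy of -34.2 kcal/mol in electronic energy between the separate, relaxed molecules of the two sides at ωB97M-V/def2-TZVP//B3LYP-D3(BJ)/def2-SVP in the gas phase. What does it cost to bend the two molecules into their saddle-point shapes? The electronic distortion energy of partner A at B3LYP-D3(BJ)/def2-SVP in the gas phase, 81.8 kcal/mol, is larger than that of partner B, 5.8 kcal/mol. Bring the distorted partners into contact and you meet an electronic interaction energy of -19.8 kcal/mol between the two distorted partners at the transition state at B3LYP-D3(BJ)/def2-SVP in the gas phase. The 81.8 kcal/mol of electronic energy to distort partner A, the 5.8 kcal/mol of electronic energy to distort partner B and the electronic interaction energy of -19.8 kcal/mol between them add up to the barrier of 67.8 kcal/mol in electronic energy above the separated molecules at B3LYP-D3(BJ)/def2-SVP in the gas phase. The final figure is a barrier of 79.7 kcal/mol in electronic energy above the separated molecules at ωB97M-V/def2-TZVP//B3LYP-D3(BJ)/def2-SVP in the gas phase. The blind forecast of 62.0 kcal/mol for the barrier in electronic energy above the separated molecules at ωB97M-V/def2-TZVP//B3LYP-D3(BJ)/def2-SVP in the gas phase was 17.7 kcal/mol too low.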